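`C[Si](C)(C)C[C:5]1=[CH:4][CH2:7][N:1]=[N:2][C@H:8]1C>>C[Si](C)(C)C/[C:5](=[CH:8]/C)[CH:4]=[CH2:7].[N:2]#[N:1]`

`C[C@H:8]1[N:2]=[N:1][CH2:7][CH:4]=[C:5]1C(=O)C(F)(F)F>>C/[CH:8]=[C:5](/C(=O)C(F)(F)F)[CH:4]=[CH2:7].[N:2]#[N:1]`

Each of the two reactions drawn here, read from left to right, is a retro-Diels-Alder loss of dinitrogen from a 3,6-dihydropyridazine to a diene.

The single change between the two structures lies on C5: the (trimethylsilyl)methyl member carries there a methylene group bound to a silicon atom with three methyl groups, and the trifluoroacetyl member a carbonyl group whose carbon also bears a trifluoromethyl group. Each reactant is a six-membered ring with two adjacent nitrogen atoms joined by a double bond and one carbon-carbon double bond. Within the ring, N1 is bonded to the methylene carbon C7 and N2 to C8, which carries a methyl group; C4 and C5 are the doubly bonded carbons. In both members C8-N2 and C7-N1 break, and no new bond is drawn between separate atoms. C8-C5 rises to a double bond, C4-C7 rises to a double bond, and C5-C4 drops to a single bond, while N1-N2 becomes a triple bond. The varied group thus stands on an atom that neither breaking bond touches, directly next to C8, which gives up its bond to N2. The products are dinitrogen, made of N1 and N2, and an open-chain diene with the varied group on C5 and the methyl group on C8.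

A gap is called only where it is larger than 1.0 kcal/mol; both media are asked on one set of geometries, optimised in the gas phase; the numbers compared are electronic energies at B3LYP-D3(BJ)/def2-SVP; both members' barriers are counted from the reactant at its lowest located minimum.

In the gas phase the calculation gives 13.0 kcal/mol for the (trimethylsilyl)methyl member and 10.7 kcal/mol for the trifluoroacetyl member: the two lie 2.3 kcal/mol apart, and the trifluoroacetyl member has the lower barrier.

For the (trimethylsilyl)methyl member the barrier in a conductor-like polarizable continuum model of acetonitrile is 15.3 kcal/mol, for the trifluoroacetyl member it is 12.9 kcal/mol, a gap of 2.4 kcal/mol with the trifluoroacetyl member as the lower.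

From the gas phase to the conductor-like model of acetonitrile the (trimethylsilyl)methyl member's barrier moves by +2.3 kcal/mol and the trifluoroacetyl member's by +2.2 kcal/mol; with its sign, as the trifluoroacetyl member's barrier less the (trimethylsilyl)methyl member's, the gap reads -2.3 kcal/mol and then -2.4 kcal/mol: a move of 0.1 kcal/mol.

For the 315 pairs counted in this class, which 253 reactions make up, 1.9 kcal/mol is the median size of a barrier's move and 0.4 kcal/mol that of a gap's; eight of ten gaps move by 0.8 kcal/mol or less; counted over the 144 pairs whose gap is called in the gas phase: the same order in the conductor-like model of acetonitrile in 124, the other order in 1, too close to call in 19; the count holds this pair too.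

If a further pair of this class is in question, the gap in the gas phase stands for the gap in the conductor-like model of acetonitrile, give or take 0.8 kcal/mol in eight cases of ten; the barriers themselves move at least twice as far: 1.9 kcal/mol in the median against 0.4 kcal/mol; what is counted is how the change of medium carries through a pair, not the error of the continuum model.

With 0.1 kcal/mol, the move of this pair's gap lies within the 0.8 kcal/mol that eight of ten keep; the trifluoroacetyl member has the lower barrier in the gas phase and in the conductor-like model of acetonitrile alike: the order holds.

How often such an estimate holds was counted on some computed cases of the class; for further cases it may hold less often.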